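On seeing `c1cccc(-c2nn([c:2](c2)[O-:1])-c2ncc(F)cc2)c1.C[CH2:8][Br:6]>>c1c(-c2ccccc2)nn(-c2ncc(F)cc2)[c:2]1[O:1][CH2:8]C.[Br-:6]`, the forecaster pictured O1 attacking C8 from the side opposite Br6. The change drawn is a halide displacement at carbon by an aryloxide. What can be read off the drawing alone? The substrate `c1c(-c2c[c:2](n(n2)-c2ncc(cc2)F)[O-:1])cccc1` has O1 on C2 of a five-membered ring, and O1 carries the formal negative charge. That ring also bears a phenyl group and a fluorinated pyridine ring. The bromoethane `C[CH2:8][Br:6]` has Br6 on C8, and C8 carries a methyl group. Two bonds change as drawn: O1-C8 forms and C8-Br6 breaks.

How willing, then, is O1 to attack? The forecaster reasoned that charge on O1 would spread through C2 into the ring. It reasoned that the ring nitrogens and the fluorinated pyridine ring would draw that charge further away. The forecaster judged O1 to be a rather weak nucleophile. What about C8? The forecaster expected the methyl group to raise the barrier somewhat. Bromide should be a good leaving group. The forecaster concluded that the barrier would be higher than for a simple alkoxide. And the geometry? The forecaster expected a step of limited exothermicity. It reasoned that C8-Br6 would be clearly stretched at the transition state, and that O1-C8 would remain long there.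

Each of these claims needs a number before it can be weighed. Coordinates and energies were taken from OrbMol v2 (a neural network potential). Throughout, barriers start from the complex of the two partners, as gas-phase electronic energy, where nothing else is named. How high is the climb? The calculation shows a barrier of 17.7 kcal/mol. The blind guess of 16.0 kcal/mol for the barrier lies 1.7 kcal/mol under the calculated value. The barrier is that of one initial conformer.

GFN2-xTB yielded both the charges and the Wiberg bond orders. What do the reacting bonds look like at the saddle point? It carries O1-C8 with a bond order of 0.31 at the saddle point and C8-Br6 with a bond order of 0.48. And the bond from O1 into the ring? Here the computation shows O1-C2 with a bond order of 1.36. Which way has charge moved between the two molecules? The substrate has given up charge at the transition state, and the bromoethane has taken up charge at the transition state.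

That leaves the lengths, and each needs a reference. For the bond to bromine, the optimised structure shows C8-Br6 at 1.98 Å at the reactant end of the path. Against that stands C8-Br6 at 2.52 Å at the saddle point. The guess of 2.38 Å for C8-Br6 is 0.14 Å shorter than the calculated value. For the new bond to oxygen, the computed reference is O1-C8 at 1.46 Å at the path's end. Beside it stands O1-C8 at 2.02 Å in the transition state. The forecast of 2.00 Å for O1-C8 is 0.02 Å shorter than the calculated value. The potential mimics ωB97M-V with def2-TZVPD.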